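Look at the groups on the reacting atoms in this step: `O=[C:1]1[CH2:8][CH:3]=[C:7]1C(F)F>>O=[C:1]=[C:7](C(F)F)[CH:3]=[CH2:8]`. The step drawn here, read from left to right, is an electrocyclic ring opening of a cyclobutenone to a vinylketene. What sits where on the left? C1 carries the carbonyl oxygen, C7 carries the difluoromethyl group, C3 bears one hydrogen and C8 is a methylene carbon. These four carbons make up a four-membered ring with a double bond between C3 and C7. And what do you have on the right? You have an open chain, running from the oxygen through C1 and C7 to C3 and on to C8, a methylene end. Which bond is gone? C1-C8 breaks. Which pairs of atoms are newly bonded? None are. C1-C7 rises to a double bond, C3-C8 rises to a double bond, and C7-C3 drops to a single bond. The two levels differ in how the energy is computed, not in the structures: the geometries are those of B3LYP-D3(BJ)/def2-SVP; a reaction energy is the difference between the reactant and the product, each at its lowest located minimum; the energies are electronic, in the gas phase. At B3LYP-D3(BJ)/def2-SVP this step's reaction energy is -5.8 kcal/mol; at B3LYP-D3(BJ)/def2-TZVP it is -7.0 kcal/mol, a shift of -1.2 kcal/mol. Among the 919 steps counted for this class, the same change of level shifts the reaction energy by -1.8 kcal/mol in the median, by -2.9 kcal/mol to -0.7 kcal/mol in eight of ten; among those counted, this step lies inside that span. With a further step of this class in hand, the estimate of the reaction energy at B3LYP-D3(BJ)/def2-TZVP is the value at B3LYP-D3(BJ)/def2-SVP less 1.8 kcal/mol, with a margin of 1.1 kcal/mol, that span's farthest reach from its median; it is the shift's spread that the margin measures: how near either level comes to the true value is another matter. Applied to this step, the rule turns -5.8 kcal/mol into -7.6 kcal/mol (less 1.8 kcal/mol), against -7.0 kcal/mol at B3LYP-D3(BJ)/def2-TZVP, a gap of 0.6 kcal/mol, inside the margin.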